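`C/[CH:4]=[S+:8]/[O-:9].[CH2:6]=[CH2:1]`

Two bonds have to be made: C4-C6 and O9-C1. C4-S8 drops to a single bond. C6-C1 drops to a single bond. S8 and O9 are joined in both drawings.

Now the partners, one at a time. One is `C/[CH:4]=[S+:8]/[O-:9]`. C4 carries a methyl group and is bonded to S8, and S8 is bonded to O9. S8 has a formal plus charge and O9 a formal minus charge. The other partner is ethene, `[CH2:6]=[CH2:1]`, with C6 and C1 as its two carbons.

C4 and O9 are the ends of the three-atom unit. C6 goes to C4 and C1 goes to O9. The product is `C[C@H:4]1[CH2:6][CH2:1][O:9][S:8]1`. I walk round its ring: C4, S8, O9, C1, C6, and back to C4. That makes a five-membered ring. The methyl group stays on C4. No atom leaves, and both partners end up in one molecule.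

Three things are open. Where on the path does the transition state lie? How high is it? And do the two new bonds change together or one after the other?

I fix the terms now. What follows is electronic energy at B3LYP-D3(BJ)/def2-SVP in the gas phase wherever nothing else is named, with each barrier counted from the complex of the two partners. Also, bond orders are Wiberg bond orders in the IAO basis.

I walk from the reactant end of the path. The two contacts to watch are C4-C6 and O9-C1, and I read their distances and bond orders at a point near the reactant end. In the calculation, at 3% of the stretch of the path in which the bonds change the electronic energy at B3LYP-D3(BJ)/def2-SVP in the gas phase is 6.0 kcal/mol above the complex of the two partners, with C4-C6 at 2.70 Å (bond order 0.06), O9-C1 at 2.60 Å (0.06).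

Now I go to the saddle point. Where does it lie? On the computed path, the transition state comes at 45% of the stretch of the path in which the bonds change. I want its position in terms of the bonds as well. Judged by how far the bond changes have come, the transition state is early.

Then the height. The saddle point stands at a 15.1 kcal/mol barrier in electronic energy above the complex of the two partners at B3LYP-D3(BJ)/def2-SVP in the gas phase. The same step also carries a 22.9 kcal/mol barrier in electronic energy above the complex of the two partners at ωB97M-V/def2-TZVP//B3LYP-D3(BJ)/def2-SVP in the gas phase.

I move on toward the product end. The same two contacts are what I look at here, with the ring of the product in mind. Next on the path, at 73% of the stretch of the path in which the bonds change the electronic energy at B3LYP-D3(BJ)/def2-SVP in the gas phase is 1.0 kcal/mol above the complex of the two partners, with C4-C6 at 1.86 Å (bond order 0.81), O9-C1 at 1.91 Å (0.69).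

One question is left, the order of the two new bonds. I take each one in turn and ask where it reaches the middle of its change. In the calculation, C4-C6 reaches half of its change at 52% of the stretch of the path in which the bonds change, and O9-C1 reaches half of its change at 58% of that stretch. I also want the shape of the whole path. On the computed profile, the path runs in one stage.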